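I have this step in front of me: `Fc1ccccc1[C:3]#[N+:7][S-:6].CC(=O)[C:8]#[CH:4]>>CC(=O)[c:8]1[s:6][n:7][c:3](-c2ccccc2F)[cH:4]1`. I read the left side. C3 carries a phenyl ring with a fluorine on the ring carbon next to the point of attachment. C3 is triple-bonded to N7, which has a formal positive charge, and N7 holds S6, which has a formal negative charge and ends the chain. In the other molecule, C8 carries an acetyl group and is triple-bonded to C4, and C4 carries the terminal hydrogen.

As drawn, from left to right, this step is a 1,3-dipolar cycloaddition of a nitrile sulfide to an alkyne.

Two bonds form, C3-C4 and S6-C8. They close a five-membered ring of S6, N7, C3, C4 and C8. The acetyl group stays on C8 and the fluorinated phenyl ring stays on C3.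

The saddle point and the minima on both sides were optimised at B3LYP-D3(BJ)/def2-SVP, and every other level is a single point on those geometries. How high is the barrier over these two molecules? How far does that number move from one level to another? I commit to the shifts, then to the barriers.

Here energies are given in electronic energy at B3LYP-D3(BJ)/def2-SVP in the gas phase, unless something else is named, and a barrier is counted from the separated molecules.

I begin with the two levels on another basis set. Set against B3LYP-D3(BJ)/def2-SVP, B3LYP/6-31G(d)//B3LYP-D3(BJ)/def2-SVP raises the barrier, counted from the separated molecules, by 8.0 kcal/mol, both in electronic energy in the gas phase (this shift includes the effect of dropping the dispersion correction). For the second of the two, set against B3LYP-D3(BJ)/def2-SVP, B3LYP-D3(BJ)/6-31G(d)//B3LYP-D3(BJ)/def2-SVP moves the barrier, counted from the separated molecules, by 0.4 kcal/mol, which counts as about the same, both in electronic energy in the gas phase. Then I change the functional and keep the basis set: set against B3LYP-D3(BJ)/def2-SVP, PBE0-D3(BJ)/def2-SVP//B3LYP-D3(BJ)/def2-SVP moves the barrier, counted from the separated molecules, by 0.5 kcal/mol, which counts as about the same, both in electronic energy in the gas phase. Now functional and basis set both differ: set against B3LYP-D3(BJ)/def2-SVP, ωB97M-V/def2-TZVP//B3LYP-D3(BJ)/def2-SVP raises the barrier, counted from the separated molecules, by 4.4 kcal/mol, both in electronic energy in the gas phase. The remaining level differs in both as well: set against B3LYP-D3(BJ)/def2-SVP, ωB97X-D/6-311+G(d,p)//B3LYP-D3(BJ)/def2-SVP raises the barrier, counted from the separated molecules, by 6.2 kcal/mol, both in electronic energy in the gas phase.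

Now the barriers themselves, level by level. In the calculation, the barrier in electronic energy above the separated molecules in the gas phase, always with the saddle point and the minima on both sides as optimised at B3LYP-D3(BJ)/def2-SVP, comes to 3.2 kcal/mol at B3LYP-D3(BJ)/def2-SVP, 11.1 kcal/mol at B3LYP/6-31G(d), 3.6 kcal/mol at B3LYP-D3(BJ)/6-31G(d), 2.7 kcal/mol at PBE0-D3(BJ)/def2-SVP, 7.6 kcal/mol at ωB97M-V/def2-TZVP and 9.3 kcal/mol at ωB97X-D/6-311+G(d,p).

One question is left: what does the whole step amount to, with the product set against the separated reactants? I start from a -86.3 kcal/mol reaction energy in electronic energy between the separate, relaxed molecules of the two sides at B3LYP-D3(BJ)/def2-SVP in the gas phase. Beside it I put a -79.0 kcal/mol reaction energy in electronic energy between the separate, relaxed molecules of the two sides at B3LYP/6-31G(d)//B3LYP-D3(BJ)/def2-SVP in the gas phase. Then comes a -87.0 kcal/mol reaction energy in electronic energy between the separate, relaxed molecules of the two sides at B3LYP-D3(BJ)/6-31G(d)//B3LYP-D3(BJ)/def2-SVP in the gas phase. Next stands a -96.8 kcal/mol reaction energy in electronic energy between the separate, relaxed molecules of the two sides at PBE0-D3(BJ)/def2-SVP//B3LYP-D3(BJ)/def2-SVP in the gas phase. I add a -91.8 kcal/mol reaction energy in electronic energy between the separate, relaxed molecules of the two sides at ωB97M-V/def2-TZVP//B3LYP-D3(BJ)/def2-SVP in the gas phase. My list for this ring closes with a -87.2 kcal/mol reaction energy in electronic energy between the separate, relaxed molecules of the two sides at ωB97X-D/6-311+G(d,p)//B3LYP-D3(BJ)/def2-SVP in the gas phase.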